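`C[C:1](=O)[OH:2].C=[CH:6]C`

The ring in which the bonds of this step change holds four atoms at the saddle point, C1, O2, H6 and C6, and the reaction as drawn is `C[C:1](=O)[OH:2].C=[CH:6]C>>C=[C:6](C)[C:1](C)=O.[OH2:2]`. The class of this step gathers steps that start from two molecules, drawn from a public data set and recomputed at one level, in each of which, as here, a carbon-carbon bond forms, a hydrogen-oxygen bond forms, a carbon-hydrogen bond breaks and a carbon-oxygen bond breaks. Membership goes by the changing bonds and by which of them share an atom, not by what else the molecules bear; the largest member has 10 non-hydrogen atoms. One reactant is acetic acid. Its carboxyl carbon C1 bears a methyl group, a doubly bonded oxygen and the hydroxyl oxygen O2, and O2 carries a hydrogen of its own. The other reactant is propene. Its central carbon C6 bears the hydrogen H6, a methyl group and a double bond to the methylene end. Of the four bonds that change, two break and two form. C6-H6 breaks, and O2-H6 forms between the same hydrogen and the hydroxyl oxygen. C1-O2 breaks, and C1-C6 forms between the carboxyl carbon and the central carbon of propene. The new C1-C6 bond makes a ketone, in which C1 bears the methyl group, the doubly bonded oxygen and C6, while C6 bears C1, its methyl group and the double bond to the methylene end. The new O2-H6 bond makes water, in which O2 bears the former H6 and its own hydrogen. The two barriers are taken from the separated molecules; one level serves throughout, B3LYP-D3(BJ)/def2-SVP in the gas phase, for geometries and harmonic frequencies too; in this class two molecules meet at the saddle point. Zero-point energy is what a molecule's vibrations keep at absolute zero; a barrier takes in its change from starting point to saddle point. This step has an electronic barrier of 68.6 kcal/mol; with zero-point energy it stands at 66.1 kcal/mol: a correction of -2.5 kcal/mol. -3.0 kcal/mol is the median correction over 71 of the class's steps, and -4.0 kcal/mol to -2.1 kcal/mol holds four in five of them; the step told here lies inside that range. With only the electronic barrier of a further step in hand: take off 3.0 kcal/mol, keep 1.0 kcal/mol as margin; at least four of five counted steps lay inside. Here: 68.6 kcal/mol less 3.0 kcal/mol leaves 65.6 kcal/mol, against 66.1 kcal/mol computed: 0.5 kcal/mol apart, inside the margin.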